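In the reactant `[CH3:3][CH2:9][S@@:1](C)=[O:5]`, sulfur S1 carries three groups: an unlabelled methyl group, a doubly bound oxygen O5 and an ethyl group. The ethyl group is joined to S1 through its methylene carbon C9, and its terminal methyl carbon C3 stands next to C9. The reaction as drawn is `C[S@:1]([CH2:9][CH3:3])=[O:5]>>[CH2:3]=[CH2:9].C[S:1][OH:5]`. The step drawn here, read from left to right, is a sulfoxide syn elimination.

The reactant is ethyl methyl sulfoxide, and the drawing fixes the configuration at S1. No atom in it carries a formal charge as drawn. The methyl group on S1 takes part in none of the bond changes. Of the three hydrogens on C3, one is called H3 here, and this is the hydrogen that changes its partner. The two hydrogens on C9 carry no label and stay on C9. The reactant holds no bond between H3 and O5. The chain that links these two atoms runs through C3, C9 and S1, so the reacting atoms form one connected sequence: H3, C3, C9, S1, O5.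

Five bonds change along this sequence. The H3-C3 bond breaks, and the C9-S1 bond breaks as well, which parts the ethyl group from sulfur. The H3-O5 bond forms. C3-C9 rises to a double bond, and S1-O5 drops to a single bond. One molecule thus gives two. The hydrocarbon product is ethene, `[CH2:3]=[CH2:9]`, in which C3 and C9 each bear two hydrogens and are joined by the new double bond. The sulfur product is methanesulfenic acid, `C[S:1][OH:5]`: S1 keeps its methyl group and now bears O5 through a single bond, and O5 now bears the former H3. S1 is drawn with no configuration on the product side.

Both barriers count from the reactant at its lowest located minimum, at B3LYP-D3(BJ)/def2-SVP in the gas phase, with geometries and harmonic frequencies of that level; in this class one molecule passes through the saddle point. Zero-point energy is what a molecule's vibrations keep at absolute zero; a barrier takes in its change from starting point to saddle point. 24.4 kcal/mol in electronic energy, 20.5 kcal/mol with zero-point energy: a correction of -3.9 kcal/mol. Over 66 counted reactions of the class: a median of -4.0 kcal/mol, -4.3 kcal/mol to -3.6 kcal/mol for four in five. What to try on a further reaction of the class: take off 4.0 kcal/mol, allow a margin of 0.4 kcal/mol; at least four cases in five stayed inside that. Here: 20.4 kcal/mol with the median correction, 20.5 kcal/mol by the calculation: 0.1 kcal/mol apart, inside the margin.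

How often such an estimate holds was counted on some computed cases of the class; for further cases it may hold less often.

A basis as small as def2-SVP describes oxidised sulfur poorly. With the geometries unchanged, a better level, ωB97M-V/def2-TZVP, gives this step an electronic barrier of 36.4 kcal/mol.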